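In the diene `[CH2:4]=[CH:2][C:6](=[CH2:8])Cl` a chlorine stands on the inner carbon C6, next to the terminus C8, while the other terminus, C4, is bonded to C2. Neither terminus carries a substituent. In the dienophile `CO/[CH:3]=[CH:5]/[N+](=O)[O-]` the two alkene carbons bear different groups: C3 has a methoxy group and C5 a nitro group.

The fork lies in which terminus meets which alkene carbon. Two bonds form on every path, and the reacting atoms make a ring of six atoms at the transition state. On the meta paths C4-C3 and C8-C5 form; on the para paths C4-C5 and C8-C3 form. Each of these pairings goes by two names, exo and endo, with the bonds unchanged. The meta paths lead to `CO[C@@H]1CC=C(Cl)C[C@H]1[N+](=O)[O-]`, the exo para path to `CO[C@@H]1CC(Cl)=CC[C@H]1[N+](=O)[O-]` and the endo para path to `CO[C@H]1CC(Cl)=CC[C@@H]1[N+](=O)[O-]`. The two para products as drawn are mirror images, and each para path gives both.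

The forecaster reasoned that the filled orbital of the diene would meet the empty orbital of the dienophile. It expected that empty orbital to be concentrated on C3. The forecaster thought that the chlorine would make C8 the more nucleophilic terminus. The forecaster judged that C8 with C3 would be the matched pairing. The forecaster expected that the para paths would lie below the meta paths. The forecaster judged that each endo path would lie below its exo partner. The forecaster thought that the regiochemical effect would exceed the facial one.

Energies are given in electronic energy at ωB97M-V/def2-TZVP//B3LYP-D3(BJ)/def2-SVP in the gas phase, unless something else is named, and a barrier is counted from the separated molecules. The blind forecast that the barriers would rise in the order the endo para path, the exo para path, the endo meta path and the exo meta path does not hold: in rising order of the barrier in electronic energy above the separated molecules at ωB97M-V/def2-TZVP//B3LYP-D3(BJ)/def2-SVP in the gas phase: the exo para path, 22.2 kcal/mol, and the exo meta path, 22.3 kcal/mol, and the endo para path, 23.1 kcal/mol, about the same; the endo meta path, 24.4 kcal/mol.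

The four barriers span a range of 2.2 kcal/mol between the lowest and the highest value of the barrier in electronic energy above the separated molecules at ωB97M-V/def2-TZVP//B3LYP-D3(BJ)/def2-SVP in the gas phase in the series. Between the two exo paths, the barrier in electronic energy above the separated molecules at ωB97M-V/def2-TZVP//B3LYP-D3(BJ)/def2-SVP in the gas phase of the exo meta path and that of the exo para path lie 0.1 kcal/mol apart, which counts as about the same. The exo para path and the exo meta path lie too close to name a winner. Within the para pair, the barrier in electronic energy above the separated molecules at ωB97M-V/def2-TZVP//B3LYP-D3(BJ)/def2-SVP in the gas phase of the endo para path and that of the exo para path lie 0.9 kcal/mol apart, which counts as about the same. Across both regiochemistry and approach, the barrier in electronic energy above the separated molecules at ωB97M-V/def2-TZVP//B3LYP-D3(BJ)/def2-SVP in the gas phase of the exo para path lies 2.2 kcal/mol below that of the endo meta path.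

Now to the transition states themselves. Throughout, by bond order is meant the Wiberg bond order in the IAO basis, by charge the IAO charge, at B3LYP-D3(BJ)/def2-SVP. The transition state is early in all four paths. Among the forming bonds, C4-C3 at the transition state of the exo meta path, 2.14 Å, is shorter than C8-C5, 2.24 Å, and at the transition state of the exo meta path, C4-C3 and C8-C5 are about equally far along. The para pairing gives a different picture: C8-C3 at the transition state of the exo para path, 2.09 Å, is shorter than C4-C5, 2.31 Å. With the endo approach, C4-C3 at the transition state of the endo meta path, 2.16 Å, is shorter than C8-C5, 2.24 Å, and C4-C3 and C8-C5 are about equally far along at the transition state of the endo meta path. The remaining path has its own pair of distances: C4-C5 at the transition state of the endo para path, 2.29 Å, is longer than C8-C3, 2.13 Å.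

The charges can be set side by side for the two exo paths. The dienophile carbons hold 0.09 e on C3 at the transition state of the exo meta path and -0.16 e on C5. The diene termini hold -0.26 e on C4 and -0.25 e on C8. The dienophile carbons hold 0.10 e on C3 at the transition state of the exo para path and -0.17 e on C5. The diene termini hold -0.23 e on C4 and -0.28 e on C8.

A second set of barriers comes with the optimised structures themselves. The calculation yields a 14.9 kcal/mol barrier in electronic energy above the separated molecules at B3LYP-D3(BJ)/def2-SVP in the gas phase on the exo meta path. Beside it stands a 15.2 kcal/mol barrier in electronic energy above the separated molecules at B3LYP-D3(BJ)/def2-SVP in the gas phase on the exo para path. The endo pair comes to a 17.6 kcal/mol barrier in electronic energy above the separated molecules at B3LYP-D3(BJ)/def2-SVP in the gas phase on the endo meta path. Its partner has a 16.3 kcal/mol barrier in electronic energy above the separated molecules at B3LYP-D3(BJ)/def2-SVP in the gas phase on the endo para path.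

Turning to the products, in rising order of the reaction energy in electronic energy between the separate, relaxed molecules of the two sides at ωB97M-V/def2-TZVP//B3LYP-D3(BJ)/def2-SVP in the gas phase: the endo para path, -46.0 kcal/mol, and the exo para path, -46.0 kcal/mol, and the endo meta path, -45.6 kcal/mol, and the exo meta path, -45.6 kcal/mol, about the same.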